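The forecaster saw the drawn structures, the list of bonds that change, and nothing of the calculation. The reactant is `C=[C:1]([C:8](=O)O)[C:7](=O)[NH2:5]`. C1 carries a methylene end, the carboxyl carbon C8 and the amide carbon C7, and C7 bears the amino nitrogen N5. The products are the carbamic acid `NC(=O)O` and the cumulene `C=C=C=O`.

What has to happen can be read off these drawings. C8-N5 forms. C8-C1 breaks, and C7-N5 breaks as well. The four reacting atoms C1, C8, N5 and C7 make up a ring of four atoms at the transition state. The carboxyl group leaves with the amino group, and C1 and C7 stay with the methylene end and the carbonyl oxygen.

How high would the barrier be? The forecaster reasoned that a four-centre shift is costly in itself, since C8 would have to bridge two atoms at once with poor orbital overlap. It reasoned that C7 would meanwhile have to rehybridise toward a linear cumulene. The products were expected to be much less stable than the reactant, since the conjugation of the starting material would be given up. The forecaster concluded that an uphill four-centre step should have a high barrier.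

Where on the path would the transition state lie? The forecaster inferred that an uphill step should have a late, product-like transition state. C8-C1 was therefore expected to be well stretched there. C8-N5 was expected to be substantially formed, since the nitrogen lone pair could engage C8 only as C7-N5 loosens.

Now the geometry of the optimised saddle point, beginning with the new bond. The calculation places C8-N5 at 1.52 Å at the transition state, against C8-N5 at 1.36 Å at the product end of the path. On this distance, the blind forecast of 1.75 Å for C8-N5 at the transition state was 0.23 Å too long.

The next distance is that of the carbon-carbon bond that is given up. The path starts with C8-C1 at 1.50 Å at the reactant end of the path, and the saddle point has C8-C1 at 1.69 Å at the transition state. The forecast of 2.10 Å for C8-C1 was 0.41 Å too long.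

The amide bond completes the ring. In the reactant minimum the structure shows C7-N5 at 1.36 Å at the reactant end of the path, and at the saddle point it shows C7-N5 at 2.23 Å at the transition state.

How far has each bond come? A word on the scheme: bond orders are Wiberg bond orders in the IAO basis and charges are IAO charges, at B3LYP-D3(BJ)/def2-SVP. By that count, C8-N5 has covered 70% of the way to its product bond order at the transition state, and C7-N5 has covered 80% of the way to its product bond order. For the third bond, C8-C1 has covered 35% of the way to its product bond order. Over the set, the three forming and breaking bonds have made 62% of their change in bond order on average. As to the place of the saddle point on the path, the blind forecast that the transition state would be late holds: the transition state is late.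

What does the sequence look like? The path has a single stage. Within it, along the path C8-N5 changes before C8-C1, and along the path C7-N5 changes before C8-C1.

The energies remain. Their convention is this: what follows is electronic energy at M06-2X/def2-TZVP on geometries from B3LYP-D3(BJ)/def2-SVP in the gas phase wherever nothing else is named, with each barrier counted from the minimum at the reactant end of the path. Between reactant and products the computed path shows a 42.6 kcal/mol reaction energy in electronic energy between the minima at the two ends of the path at M06-2X/def2-TZVP//B3LYP-D3(BJ)/def2-SVP in the gas phase. The climb to the saddle point comes out as a barrier of 80.9 kcal/mol in electronic energy above the minimum at the reactant end of the path at M06-2X/def2-TZVP//B3LYP-D3(BJ)/def2-SVP in the gas phase. Set against that figure, the blind forecast of 65.0 kcal/mol for the barrier in electronic energy above the minimum at the reactant end of the path at M06-2X/def2-TZVP//B3LYP-D3(BJ)/def2-SVP in the gas phase was 15.9 kcal/mol too low.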